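`N#CC[C:2]#[N+:3][S-:6].CC(=O)O[CH:4]=[C:1](C)C`

The first thought on seeing the structures would be of a linear dipole with C2 and S6 as its two ends, about to meet an alkene. The step as drawn is `N#CC[C:2]#[N+:3][S-:6].CC(=O)O[CH:4]=[C:1](C)C>>CC(=O)O[C@@H:4]1[S:6][N:3]=[C:2](CC#N)[C:1]1(C)C`. The step drawn here, read from left to right, is a 1,3-dipolar cycloaddition of a nitrile sulfide to an alkene. Partner A is `N#CC[C:2]#[N+:3][S-:6]`, which bears C2, N3 and S6, and partner B is `CC(=O)O[CH:4]=[C:1](C)C`, which bears C1 and C4. The new bonds are C2-C1 and S6-C4. The product carries a five-membered ring. In the drawn alkene, C1 carries two methyl groups and C4 the ester oxygen, while C2 of the other partner carries a cyanomethyl group.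

From these structures alone, the ester oxygen would be expected to polarize the alkene. The forecaster reasoned that C1 would be the nucleophilic end of the enol system and C2 the electrophilic end of the dipole. It argued that the cyanomethyl group would lower the accepting orbital of the dipole, and that this pairing would favour the reaction. The two methyl groups were expected to lengthen the forming C2-C1 bond and to add to the barrier. The forecaster reasoned that a large, soft sulfur would make long bonds to carbon, so S6-C4 would stay clearly longer than C2-C1 at the transition state. Nitrile sulfides were thought to be high-energy dipoles. The forecaster judged that trading two pi bonds for two sigma bonds and a ring would release much energy, and that the transition state would therefore lie early with both new bonds still long. The forecaster concluded that the barrier would come from balancing the favourable pairing against the two methyl groups.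

In the calculation, the path has a single stage. Its saddle point is the place to look at the two new contacts. The optimised structure has C2-C1 measuring 2.27 Å at the transition state. The forecast of 2.30 Å for C2-C1 came out 0.03 Å too long, which counts as a hit. The same structure has S6-C4 measuring 2.83 Å. The forecast of 2.55 Å for S6-C4 came out 0.28 Å too short. For comparison, the ring in the computed product has C2-C1 measuring 1.53 Å at the product end of the path and S6-C4 measuring 1.85 Å.

How far the bonding has come needs a measure of its own, and here the charges are IAO charges and the bond orders are of Wiberg's kind, in the IAO basis, at B3LYP-D3(BJ)/def2-SVP. The saddle point has a bond order of 0.27 for C2-C1 at the transition state and a bond order of 0.22 for S6-C4. Within the two partners it keeps a bond order of 2.16 for C2-N3 and a bond order of 1.54 for C1-C4. C2-C1 has made 29% of its change in bond order, and S6-C4 has made 23% of its change in bond order. The two forming bonds have made 26% of their change in bond order on average, with a synchronicity of 0.89 at the transition state. The blind forecast that the transition state would be early holds: the saddle point is early.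

The flow of electrons between the partners is the next question. The gap from the HOMO of partner A to the LUMO of partner B at B3LYP-D3(BJ)/def2-SVP, 6.1 eV, is larger than the gap from the HOMO of partner B to the LUMO of partner A at B3LYP-D3(BJ)/def2-SVP, 5.2 eV. Partner A has taken up 0.07 e of charge at the transition state, and partner B has given up 0.07 e of charge at the transition state. Among the atoms, the path holds S6 with a charge of -0.08 e at the reactant end of the path and S6 with a charge of 0.01 e at the transition state.

That leaves the energy of the step. Unless something else is named, an energy here is an electronic energy at ωB97M-V/def2-TZVP on geometries from B3LYP-D3(BJ)/def2-SVP in the gas phase, and a barrier is counted from the separated molecules. The cost of deforming the two molecules comes in first: the electronic distortion energy of partner B at B3LYP-D3(BJ)/def2-SVP in the gas phase, 8.2 kcal/mol, is smaller than that of partner A, 15.0 kcal/mol. Against that cost stands an electronic interaction energy of -19.4 kcal/mol between the two distorted partners at the transition state at B3LYP-D3(BJ)/def2-SVP in the gas phase. The step as a whole has a reaction energy in electronic energy between the separate, relaxed molecules of the two sides at ωB97M-V/def2-TZVP//B3LYP-D3(BJ)/def2-SVP in the gas phase that comes to -58.9 kcal/mol. For the height of the saddle point, the geometry level alone gives a 3.9 kcal/mol barrier in electronic energy above the separated molecules at B3LYP-D3(BJ)/def2-SVP in the gas phase. The calculation at the home level gives a 9.2 kcal/mol barrier in electronic energy above the separated molecules at ωB97M-V/def2-TZVP//B3LYP-D3(BJ)/def2-SVP in the gas phase. The blind forecast of 12.0 kcal/mol for the barrier in electronic energy above the separated molecules at ωB97M-V/def2-TZVP//B3LYP-D3(BJ)/def2-SVP in the gas phase came out 2.8 kcal/mol too high.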